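`CC[C:4]#[N+:7][CH2-:9].C/[N:1]=[CH:8]/CC(F)(F)F`

Take nothing on trust, and begin with what the drawing itself commits to. C4 carries an ethyl group and is joined by a triple bond to N7, which bears the formal positive charge. N7 is joined in turn to C9, a methylene end that bears the formal negative charge. In the other partner, N1 carries a methyl group and is joined by a double bond to C8, and C8 carries one hydrogen and a trifluoroethyl group. The reaction as drawn is `CC[C:4]#[N+:7][CH2-:9].C/[N:1]=[CH:8]/CC(F)(F)F>>CC[C:4]1=[N:7][CH2:9][N:1](C)[C@@H:8]1CC(F)(F)F`. As drawn, from left to right, this step is a 1,3-dipolar cycloaddition of a nitrile ylide to an imine.

Two bonds form, C4-C8 and C9-N1. In the drawing, C8-N1 drops to a single bond and C4-N7 drops to a double bond. The product as drawn holds a five-membered ring with one carbon-nitrogen double bond in it. The ethyl group stays on C4, the methyl group on N1 and the trifluoroethyl group on C8. All of that is bookkeeping. What the atoms do on the way is still open, and every figure needs its terms stated first.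

For the figures ahead, unless something else is named, an energy here is an electronic energy at B3LYP-D3(BJ)/def2-SVP in the gas phase, and a barrier is counted from the complex of the two partners. Likewise, bond orders are Wiberg bond orders in the IAO basis.

Where, then, does the saddle point stand on the way from one partner pair to the ring? The transition state comes at 47% of the stretch of the path in which the bonds change. And what separates C4 from C8, and C9 from N1, at that spot? 47% into the stretch of the path in which the bonds change, the electronic energy at B3LYP-D3(BJ)/def2-SVP in the gas phase stands at 9.9 kcal/mol above the complex of the two partners; C4-C8 is 2.30 Å long (bond order 0.28), C9-N1 is 2.38 Å long (0.23).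

How high is the climb, counted from the complex and stated in full? The climb comes to a barrier of 9.9 kcal/mol in electronic energy above the complex of the two partners at B3LYP-D3(BJ)/def2-SVP in the gas phase. A second method gives a barrier of 10.3 kcal/mol in electronic energy above the complex of the two partners at ωB97M-V/def2-TZVP//B3LYP-D3(BJ)/def2-SVP in the gas phase.

How far have the bond changes come at the transition state? Judged by how far the bond changes have come at the transition state, 26% on average (under 40% early, over 60% late), the transition state is early; the per cent of the stretch says where it lies on the way, which is another measure.

Does C4-C8 wait for C9-N1, or the reverse, or does neither wait? Along the path C4-C8 and C9-N1 change together. Along the path the bonds change in one stage.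

What then of C4-C8 and C9-N1 beyond the saddle point, once the energy stands under the complex? 97% into the stretch of the path in which the bonds change, the electronic energy at B3LYP-D3(BJ)/def2-SVP in the gas phase stands at 36.6 kcal/mol below the complex of the two partners; C4-C8 is 1.75 Å long (bond order 0.88), C9-N1 is 1.56 Å long (0.94).

At 97% of that stretch the path is not yet at its end: the energy there lies 19.1 kcal/mol above the minimum at the product end of the path. The calculation finds a -55.7 kcal/mol reaction energy in electronic energy between the minima at the two ends of the path at B3LYP-D3(BJ)/def2-SVP in the gas phase.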